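I start with the bonds. Between `C1C[N+:9]([O-:2])=[CH:6]C1` and `CC(C)OC[C:1]#[CH:7]` two new bonds have to be made: C6 must bond to one carbon of the triple bond and O2 to the other. Nothing is drawn as broken outright. C6-N9 drops to a single bond. C1-C7 drops to a double bond. O2 and C6 are the two ends that react, with N9 between them.

The triple bond has two different ends. C1 carries the chain that ends in the isopropyl ether. C7 carries a hydrogen. O2 and C6 can meet these two ends in two ways, so there is a fork.

One way pairs C6 with C7 and O2 with C1: `C1C[N+:9]([O-:2])=[CH:6]C1.CC(C)OC[C:1]#[CH:7]>>CC(C)OC[C:1]1=[CH:7][C@@H:6]2CCC[N:9]2[O:2]1`. The bonds C6-C7 and O2-C1 form, and the substituted carbon ends up at oxygen. That gives `CC(C)OC[C:1]1=[CH:7][C@@H:6]2CCC[N:9]2[O:2]1`. The other way pairs C6 with C1 and O2 with C7: `C1C[N+:9]([O-:2])=[CH:6]C1.CC(C)OC[C:1]#[CH:7]>>CC(C)OC[C:1]1=[CH:7][O:2][N:9]2CCC[C@H:6]21`. Here C6-C1 and O2-C7 form, and the substituted carbon ends up at carbon. That gives `CC(C)OCC1=CON2CCC[C@@H]12`. Each product has a new ring of five atoms, fused to the old ring of five.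

What do I need to know? How long are the new bonds at each transition state? How far have they come there? Are the two bonds of one path even with each other? What barrier does each path have, and does one of them stand apart?

I take the substituted carbon at oxygen path now. Its reacting atoms form a ring of five atoms at the transition state. The optimised structure has 2.15 Å for C6-C7 and 2.15 Å for O2-C1 at the transition state of the substituted carbon at oxygen path. How far have these two bonds come? For that I need a scale. The bond orders are of Wiberg's kind, in the IAO basis, at B3LYP-D3(BJ)/def2-SVP. On this scale, the two forming bonds have made 31% of their change in bond order on average at the transition state of the substituted carbon at oxygen path.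

Now the substituted carbon at carbon path. C6 reaches for C1 and O2 reaches for C7, and again the reacting atoms form a ring of five atoms at the transition state. In the computed saddle point I find 2.22 Å for C6-C1 and 2.05 Å for O2-C7 at the transition state of the substituted carbon at carbon path. As for progress, the two forming bonds have made 32% of their change in bond order on average.

I turn to the heights. Both paths begin from the same two molecules. Unless something else is named, an energy here is an electronic energy at ωB97M-V/def2-TZVP on geometries from B3LYP-D3(BJ)/def2-SVP in the gas phase and a barrier is counted from the separated molecules. With that settled, I compare the two barriers. The barrier in electronic energy above the separated molecules at ωB97M-V/def2-TZVP//B3LYP-D3(BJ)/def2-SVP in the gas phase on the substituted carbon at oxygen path, 10.9 kcal/mol, and that on the substituted carbon at carbon path, 11.3 kcal/mol, are about the same. How wide is the gap? The barrier in electronic energy above the separated molecules at ωB97M-V/def2-TZVP//B3LYP-D3(BJ)/def2-SVP in the gas phase of the substituted carbon at carbon path and that of the substituted carbon at oxygen path lie 0.4 kcal/mol apart, which counts as about the same. Can I name one path over the other? The substituted carbon at oxygen path and the substituted carbon at carbon path lie too close to name a winner.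

Next I ask what sets the two transition states apart, one question at a time. Has one of them come further? The mean share of their change in bond order that the two forming bonds have made at the transition state of the substituted carbon at oxygen path, 31%, and that at the transition state of the substituted carbon at carbon path, 32%, are about the same. Where do they stand on their paths? The transition state is early in both paths. How even is the growth of the two new bonds? The synchronicity at the transition state of the substituted carbon at carbon path, 0.97, is larger than that at the transition state of the substituted carbon at oxygen path, 0.87. I stay with the substituted carbon at carbon path for a moment. C6-C1 and O2-C7 are about equally far along at the transition state of the substituted carbon at carbon path.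

Then the other end of each path, the two products from the start. The reaction energy in electronic energy between the separate, relaxed molecules of the two sides at ωB97M-V/def2-TZVP//B3LYP-D3(BJ)/def2-SVP in the gas phase on the substituted carbon at oxygen path, -52.4 kcal/mol, and that on the substituted carbon at carbon path, -51.7 kcal/mol, are about the same.

One last question: how do the two barriers look at the level that built the geometries? The barrier in electronic energy above the separated molecules at B3LYP-D3(BJ)/def2-SVP in the gas phase on the substituted carbon at oxygen path, 6.1 kcal/mol, and that on the substituted carbon at carbon path, 5.8 kcal/mol, are about the same.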